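Which bonds have to be made and which broken in `C/[N:4]=[CH:8]/C.N/[CH:2]=[N:7]/O>>C[N:4]1[C@H:2](N)[N:7](O)[C@@H:8]1C`? By its class are meant the steps of two public data sets, computed anew, that share its pattern of bonds formed, broken and changed in order between the same elements. Two new bonds are needed: C8-N7 forms, and N4-C2 forms. And what breaks? Nothing breaks outright: C8-N4 drops to a single bond, and C2-N7 drops to a single bond.

Now, what does each molecule bring? One is an imine. Its nitrogen, N4, bears a methyl group and is double-bonded to C8, and C8 bears a hydrogen and a second methyl group. The other molecule also holds a carbon-nitrogen double bond, between C2 and N7. C2 bears a hydrogen and an amino group, and N7 bears a hydroxyl group. Do formal charges enter? Neither molecule carries one.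

Which atom meets which? Each carbon goes to the nitrogen of the other molecule: C8 to N7, and C2 to N4. Does a hydrogen move? None does: the hydrogens stay on C2 and C8, and the methyl, amino and hydroxyl groups stay on their atoms as well. What do the reacting atoms form at the saddle point? They form a ring of four atoms, running from N4 to C8, on to N7, on to C2 and back to N4.

What is new in the product? It is a saturated ring of four atoms, with carbon and nitrogen alternating. N4 and N7 each have two ring bonds, and each keeps its one substituent. C2 and C8 each have four different neighbours, and the drawn product gives both centres a defined configuration.

Barriers from the separated molecules, in electronic energy, in the gas phase, on geometries optimised at B3LYP-D3(BJ)/def2-SVP. From M06-2X/def2-TZVP to ωB97M-V/def2-TZVP this step's barrier goes from 54.6 kcal/mol to 53.6 kcal/mol: by -1.0 kcal/mol. Among the 31 steps of its class computed alike the median move is -1.2 kcal/mol; between -1.6 kcal/mol and -0.9 kcal/mol lie eight of ten: this step lies inside that span. Add the class's median to a barrier at M06-2X/def2-TZVP: in eight of ten or more of these steps the sum lay within 0.4 kcal/mol of the barrier at ωB97M-V/def2-TZVP; on a next step of the class allow for as much. For this step too the sum came within the allowance: 53.4 kcal/mol, 0.2 kcal/mol from its barrier at ωB97M-V/def2-TZVP; with nothing added the two barriers lie 1.0 kcal/mol apart; this step is one of the 31 steps counted.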